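In `Br[C:6]([CH:8]=[CH2:1])=[CH2:5].FC(F)(F)[CH:2]=[O:7]>>FC(F)(F)[C@@H:2]1[CH2:5][C:6](Br)=[CH:8][CH2:1][O:7]1` two bonds have to be made, C5-C2 and C1-O7. The step drawn here, read from left to right, is a hetero-Diels-Alder reaction of a diene with a heterodienophile.

The diene is `Br[C:6]([CH:8]=[CH2:1])=[CH2:5]`, a chain of four carbons running C5, C6, C8, C1, with double bonds at C5-C6 and C8-C1 and a single bond at C6-C8. Bromine stands on C6, one of the two inner carbons. The other inner carbon, C8, bears a hydrogen. The chain ends are plain methylene ends: C5 and C1 each carry two hydrogens. The partner is `FC(F)(F)[CH:2]=[O:7]`, trifluoroacetaldehyde. C2 is its carbonyl carbon and O7 its oxygen, and C2 also bears a hydrogen and the trifluoromethyl group.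

Each end of the diene meets one end of the carbonyl group: C5 bonds to the carbon C2, and C1 bonds to the oxygen O7. The carbon-oxygen bond C2-O7 drops to a single bond. C5-C6 drops to a single bond, and C8-C1 drops to a single bond as well. C6-C8 rises to a double bond. The bonds to bromine, fluorine and hydrogen stay as drawn. At the saddle point the reacting atoms form a ring of six atoms, and the shape of the transition state is endo.

The product is `FC(F)(F)[C@@H:2]1[CH2:5][C:6](Br)=[CH:8][CH2:1][O:7]1`. New in it is a six-membered ring of five carbons and one oxygen. C2 is now a ring carbon and a drawn stereocentre, bearing O7, C5, its hydrogen and the trifluoromethyl group, and the bromine now stands on a ring carbon.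

Both barriers are electronic energies in the gas phase, counted from the separated molecules, on geometries from B3LYP-D3(BJ)/def2-SVP. At B3LYP-D3(BJ)/def2-SVP this step's barrier is 11.0 kcal/mol, at B3LYP-D3(BJ)/def2-TZVP 15.7 kcal/mol: a move by +4.7 kcal/mol. The class's own record, 638 steps computed alike: a median move of +3.9 kcal/mol, eight of ten from +3.0 kcal/mol to +4.9 kcal/mol: this step lies inside that span. For a next step of this class computed alike: add the class's median to the barrier at B3LYP-D3(BJ)/def2-SVP and allow for 1.0 kcal/mol: so near the sum came to the barrier at B3LYP-D3(BJ)/def2-TZVP in eight of ten or more of these steps. Held against this step: the sum, 14.9 kcal/mol, lies 0.8 kcal/mol from the barrier at B3LYP-D3(BJ)/def2-TZVP, 15.7 kcal/mol: inside the allowance.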